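The ring of atoms in which the bonds change can be read off the labelled reaction `C1CC1[N+:5](=[CH2:9])[O-:8].C[C:2]#[C:1]c1ccc(Cl)cc1>>C[C:2]1=[C:1](c2ccc(Cl)cc2)[CH2:9][N:5](C2CC2)[O:8]1`. As drawn, from left to right, this step is a 1,3-dipolar cycloaddition of a nitrone to an alkyne. In the nitrone, C9 is a methylene end doubly bonded to N5, and N5 carries the cyclopropyl group, a formal positive charge and O8, which bears a formal negative charge. In the alkyne, a triple bond joins C1, which carries the chlorophenyl group, to C2, which carries the methyl group. Two bonds form, C9-C1 and O8-C2. C9-N5 drops to a single bond, and C1-C2 is drawn as a double bond in the product. At the saddle point, C9, N5, O8, C2 and C1 make up a ring of five atoms. The saddle point and the minima on both sides were optimised at B3LYP-D3(BJ)/def2-SVP, and each other level here is a single point on those structures. How high is the barrier of this step, and how far does the number differ from level to level?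

Unless something else is named, an energy here is an electronic energy at B3LYP-D3(BJ)/def2-SVP in the gas phase and a barrier is counted from the separated molecules. At the level of the optimisation, the calculation finds a barrier of 10.4 kcal/mol in electronic energy above the separated molecules at B3LYP-D3(BJ)/def2-SVP in the gas phase. The first single point changes the basis set alone and yields a barrier of 14.4 kcal/mol in electronic energy above the separated molecules at B3LYP-D3(BJ)/def2-TZVP//B3LYP-D3(BJ)/def2-SVP in the gas phase. A different functional with a different basis set comes next, and the step then has a barrier of 14.2 kcal/mol in electronic energy above the separated molecules at M06-2X/6-311+G(d,p)//B3LYP-D3(BJ)/def2-SVP in the gas phase. The last level pairs a third functional with the basis set of the optimisation, and it gives a barrier of 12.3 kcal/mol in electronic energy above the separated molecules at ωB97X-D/def2-SVP//B3LYP-D3(BJ)/def2-SVP in the gas phase.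

What separates the two ends of the path? The level of the optimisation gives a -49.4 kcal/mol reaction energy in electronic energy between the separate, relaxed molecules of the two sides at B3LYP-D3(BJ)/def2-SVP in the gas phase. The first single point comes to a -42.9 kcal/mol reaction energy in electronic energy between the separate, relaxed molecules of the two sides at B3LYP-D3(BJ)/def2-TZVP//B3LYP-D3(BJ)/def2-SVP in the gas phase. The second yields a -49.2 kcal/mol reaction energy in electronic energy between the separate, relaxed molecules of the two sides at M06-2X/6-311+G(d,p)//B3LYP-D3(BJ)/def2-SVP in the gas phase, and the third gives a -55.1 kcal/mol reaction energy in electronic energy between the separate, relaxed molecules of the two sides at ωB97X-D/def2-SVP//B3LYP-D3(BJ)/def2-SVP in the gas phase.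

How far does each barrier lie from the one at the level of the optimisation? From B3LYP-D3(BJ)/def2-SVP to B3LYP-D3(BJ)/def2-TZVP//B3LYP-D3(BJ)/def2-SVP the barrier, counted from the separated molecules, rises by 4.0 kcal/mol; both barriers are in electronic energy in the gas phase. For the second single point, from B3LYP-D3(BJ)/def2-SVP to M06-2X/6-311+G(d,p)//B3LYP-D3(BJ)/def2-SVP the barrier, counted from the separated molecules, rises by 3.8 kcal/mol; both barriers are in electronic energy in the gas phase. For the third, from B3LYP-D3(BJ)/def2-SVP to ωB97X-D/def2-SVP//B3LYP-D3(BJ)/def2-SVP the barrier, counted from the separated molecules, rises by 1.9 kcal/mol; both barriers are in electronic energy in the gas phase.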